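`C[C:5](C)(/[CH:1]=[CH:8]/c1cccc(C#N)c1)[O:7][C:3]#[N:6]`

Two methyl groups sit on C5 in the step `C[C:5](C)(/[CH:1]=[CH:8]/c1cccc(C#N)c1)[O:7][C:3]#[N:6]>>C[C:5](C)=[CH:1][C@@H:8](c1cccc(C#N)c1)[N:6]=[C:3]=[O:7]`. C5 also holds O7, and O7 is bound to C3, which ends in a triple bond to N6. C1 stands between C5 and C8 and is doubly bound to C8. C8 carries a benzene ring with a cyano group in the meta position.

Which bonds must change? N6-C8 forms and O7-C5 breaks, while C1-C8 drops to a single bond, C3-N6 drops to a double bond, and C5-C1 and C3-O7 each rise to a double bond. The reacting atoms form a ring of six atoms at the transition state. The step drawn here, read from left to right, is a [3,3]-sigmatropic rearrangement of an allylic cyanate or thiocyanate to an isocyanate or isothiocyanate.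

What should these groups do to the energy? The forecaster reasoned that the carbon-oxygen bond at tertiary C5 should be weak. It reasoned that benzylic C8 should pass any developing charge or radical character into the ring. The forecaster expected the meta cyano group to damp this only modestly. For the overall change, the forecaster argued that turning a cyanate into an isocyanate should be strongly favourable on its own. It expected the product to lose the conjugation between alkene and ring. A trisubstituted alkene should largely make up for that loss, leaving the step clearly downhill.

How high is the saddle point? What follows is electronic energy at ωB97M-V/def2-TZVP on geometries from B3LYP-D3(BJ)/def2-SVP in the gas phase, with each barrier counted from the reactant at its lowest located minimum, wherever nothing else is named. The calculation finds a 15.0 kcal/mol barrier at ωB97M-V/def2-TZVP//B3LYP-D3(BJ)/def2-SVP in the gas phase, in electronic energy, above the reactant at its lowest located minimum. The blind forecast of 21.0 kcal/mol for the barrier in electronic energy above the reactant at its lowest located minimum at ωB97M-V/def2-TZVP//B3LYP-D3(BJ)/def2-SVP in the gas phase proved 6.0 kcal/mol too high.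

What does each kind of energy make of this saddle point? With zero-point energy, the figure becomes a 13.9 kcal/mol barrier at ωB97M-V/def2-TZVP//B3LYP-D3(BJ)/def2-SVP in the gas phase, in electronic energy with zero-point energy, above the reactant at its lowest located minimum. Enthalpy comes next, with a 13.7 kcal/mol barrier at ωB97M-V/def2-TZVP//B3LYP-D3(BJ)/def2-SVP in the gas phase, in enthalpy, above the reactant at its lowest located minimum. The harmonic free energy yields a 15.1 kcal/mol barrier at ωB97M-V/def2-TZVP//B3LYP-D3(BJ)/def2-SVP in the gas phase, in free energy (harmonic, 1 atm), above the reactant at its lowest located minimum. The treatment of the low modes brings a 14.3 kcal/mol barrier at ωB97M-V/def2-TZVP//B3LYP-D3(BJ)/def2-SVP in the gas phase, in free energy (low modes after Grimme, 1 atm), above the reactant at its lowest located minimum.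

The standard state of a free energy for dissolved species is the reference concentration at which each species is counted. The harmonic free energy on this footing stands at a 15.1 kcal/mol barrier at ωB97M-V/def2-TZVP//B3LYP-D3(BJ)/def2-SVP in the gas phase, in free energy (harmonic, 1 M), above the reactant at its lowest located minimum. The low-mode treatment on the same footing stands at a 14.3 kcal/mol barrier at ωB97M-V/def2-TZVP//B3LYP-D3(BJ)/def2-SVP in the gas phase, in free energy (low modes after Grimme, 1 M), above the reactant at its lowest located minimum.

Where does the step lead? The step has a -21.3 kcal/mol reaction energy at ωB97M-V/def2-TZVP//B3LYP-D3(BJ)/def2-SVP in the gas phase, in electronic energy, between the minima at the two ends of the path. The optimisation level yields a -25.2 kcal/mol reaction energy at B3LYP-D3(BJ)/def2-SVP in the gas phase, in electronic energy, between the minima at the two ends of the path. Reactant and product show a -21.3 kcal/mol reaction energy at ωB97M-V/def2-TZVP//B3LYP-D3(BJ)/def2-SVP in the gas phase, in electronic energy, between the reactant and the product, each at its lowest located minimum. The blind forecast of -24.0 kcal/mol for the reaction energy in electronic energy between the reactant and the product, each at its lowest located minimum at ωB97M-V/def2-TZVP//B3LYP-D3(BJ)/def2-SVP in the gas phase proved 2.7 kcal/mol too low.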